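`C1CC([C@@H:2]([F:1])[CH2:9][SiH3:4])C1>>[F:1][SiH3:4].C1CC([CH:2]=[CH2:9])C1`

`c1ccc([C@H:2]([F:1])[CH2:9][SiH3:4])nc1>>[F:1][SiH3:4].c1ccc([CH:2]=[CH2:9])nc1`

Taken from left to right as drawn, the one reaction is a four-centre beta-elimination of a 2-substituted ethylsilane and so is the other.

Single change: the cyclobutyl member has a cyclobutyl group on C2 where the 2-pyridyl member has a 2-pyridyl group. The cyclobutyl group is a saturated four-membered carbon ring. The 2-pyridyl group is a six-membered ring of five carbons and one nitrogen, bonded to C2 through the ring carbon next to that nitrogen. Either way, the changed group sits directly on C2, an atom whose bonds change, on both sides of the reaction.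

Left-hand side, for both: one molecule built on the chain C9-C2. C2 carries F1 and the changed group, and C9 carries the silyl group through Si4. Right-hand side, for both: two molecules. One is a silane with F1 on Si4. The other is an alkene made of C2 and C9, with the changed group on C2. New on the right: Si4-F1. Gone from the left: Si4-C9 and C2-F1. C9-C2, drawn single on the left, is drawn double on the right.

The same structures, those optimised at B3LYP-D3(BJ)/def2-SVP, are used at both levels; reaction energies are ranked with their signs, the more negative being the lower, and not ranked at 1.0 kcal/mol or less apart; for both members the reaction energy is taken between the separate, relaxed molecules of the two sides, right-hand side less left-hand side; what is compared throughout is the electronic reaction energy in the gas phase.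

Taken at B3LYP-D3(BJ)/def2-SVP, the reaction energy is -4.5 kcal/mol in the cyclobutyl member's case and -7.3 kcal/mol in the 2-pyridyl member's, so that the 2-pyridyl member lies 2.8 kcal/mol lower.

For the reaction energy at B3LYP-D3(BJ)/def2-TZVP the calculation returns -14.7 kcal/mol for the cyclobutyl member and -17.0 kcal/mol for the 2-pyridyl member; the difference comes to 2.3 kcal/mol, and the lower value belongs to the 2-pyridyl member.

The difference, the 2-pyridyl member's reaction energy less the cyclobutyl member's, is what a formal exchange would cost or give: the 2-pyridyl member's reaction forwards together with the cyclobutyl member's backwards.

From B3LYP-D3(BJ)/def2-SVP to B3LYP-D3(BJ)/def2-TZVP, -10.2 kcal/mol is the shift of the cyclobutyl member's reaction energy and -9.7 kcal/mol that of the 2-pyridyl member's; with its sign, the difference is -2.8 kcal/mol before and -2.3 kcal/mol after the change, 0.5 kcal/mol apart.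

From 130 reactions of this class 173 pairs were formed and counted: by size, reaction energies shift by 5.2 kcal/mol in the median and differences change by 0.7 kcal/mol; eight in ten differences change by no more than 1.3 kcal/mol; for the 133 pairs that can be ranked at B3LYP-D3(BJ)/def2-SVP, the ranking at B3LYP-D3(BJ)/def2-TZVP is the same in 119, reversed in 2 and too close to call in 12; that count includes this pair.

Looking ahead to the next pair of this class, the difference at B3LYP-D3(BJ)/def2-SVP serves as the estimate at B3LYP-D3(BJ)/def2-TZVP, to within 1.3 kcal/mol eight times out of ten; in 119 of the 133 ranked pairs the lower member stays the same; for a single reaction energy the median shift is 5.2 kcal/mol, two times the difference's 0.7 kcal/mol or more; the accuracy of either level is not what these counts test.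

Held against that rule, this pair's difference changes by 0.5 kcal/mol, within the rule's 1.3 kcal/mol; and the 2-pyridyl member keeps the lower reaction energy from B3LYP-D3(BJ)/def2-SVP to B3LYP-D3(BJ)/def2-TZVP.

How often such an estimate holds was counted on some computed cases of the class; for further cases it may hold less often.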